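`C[CH:9]=O.[H]/N=C\[C:7](C)=[CH2:4]`

The ring of atoms in which the bonds change has four members at the saddle point, C4, C7, H9 and C9, and they belong to this reaction: `C[CH:9]=O.[H]/N=C\[C:7](C)=[CH2:4]>>[H]/N=C\[CH:7](C)[CH2:4][C:9](C)=O`.

A carbon-carbon bond forms, a carbon-hydrogen bond forms, a carbon-hydrogen bond breaks and a carbon-carbon double bond becomes a single bond: this step and the other members of its class, steps that start from two molecules, taken from a public data set and computed anew, share this pattern of bonds.

Membership goes by the changing bonds and by which of them share an atom, not by what else the molecules bear; the largest member has 10 non-hydrogen atoms.

What are the two molecules? One is a two-carbon aldehyde: C9 is its carbonyl carbon, double-bonded to oxygen and bearing a methyl group and the hydrogen H9. The other is an imine with a branched alkene beside it: C7 is double-bonded to the methylene end C4 and carries a methyl group and the imine carbon. That imine carbon bears one hydrogen and a double bond to a nitrogen with a hydrogen of its own. C4 bears two hydrogens and no other group.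

Which bonds change, and between which atoms? C9-H9 breaks. C7-H9 forms at the inner alkene carbon. C4-C9 forms at the methylene end and joins the aldehyde carbon to the imine molecule. C7-C4 drops to a single bond.

What is new in the product? The new ketone has C4 on C9 in the place of H9. C7, with the former H9 on it, is a saturated carbon with four different groups, and C4 is a methylene link between C7 and C9.

The two barriers are taken from the separated molecules; one level serves throughout, B3LYP-D3(BJ)/def2-SVP, for geometries and harmonic frequencies too; free energies are for ideal gases at 1 atm each, 298.15 K; in this class two molecules meet at the saddle point. The Gibbs free energy of activation is the electronic barrier plus the changes in zero-point energy and thermal enthalpy, plus the entropy term, which is minus the temperature times the change in entropy. In electronic energy the barrier is 45.5 kcal/mol, in free energy 58.9 kcal/mol: this step's correction comes to +13.4 kcal/mol. +14.0 kcal/mol is the entropy term by itself: where two molecules moved and turned freely, one unit does so at the saddle point, and the rest has become vibration. Over 72 counted steps of the class: a median correction of +12.5 kcal/mol, +10.0 kcal/mol to +14.5 kcal/mol for four in five; this step's correction lies inside that range. On a further step of the class add 12.5 kcal/mol to the electronic barrier and keep a margin of 2.5 kcal/mol: that held in at least four of five counted steps. Tried on this step: 45.5 kcal/mol and 12.5 kcal/mol add up to 58.0 kcal/mol; the calculation gives 58.9 kcal/mol: 0.9 kcal/mol off, inside the margin.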